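Question: from the drawn structures alone, how high is the barrier for this step, how long are the two forming bonds at the saddle point, and where between reactants and product does the saddle point stand?

The forecaster could see the two reactants `[H]/[C-:9]=[O+:2]\[H]` and `CNC(C)(C)[CH2:6]C`, the product `CNC(C)(C)[CH:6](C)[CH2:9][OH:2]`, the list of changing bonds and the method to be used. It could see no number of the calculation. The drawn structures say this much. C9 carries a formal negative charge and is double-bonded to O2, which carries a formal positive charge and a hydrogen. C6 bears H6, a methyl group and a carbon that carries two methyl groups and the methylamino group. In the product C9 sits between C6 and H6: C9-H6 forms, C6-C9 forms and C6-H6 breaks. The reacting atoms C6, H6 and C9 make a ring of three atoms at the transition state.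

The forecaster reasoned that C9 acts as an electrophile toward the bond between C6 and H6. It thought that the hydroxyl oxygen would feed electron density into C9, and that this should raise the barrier. The forecaster argued that the alkyl branching at C6 should make the step somewhat easier, while the amine was thought to be too remote to matter. The barrier was guessed by weighing these two influences against each other. On geometry, the forecaster pictured C9 engaging H6 before C6, so the contact to hydrogen should be fairly short, whereas the carbon-carbon contact would still be long. The forecaster concluded that the transition state should be early, since it expected the product to be much the more stable side.

Now the calculation, geometry before energy. The saddle point shows C9-H6 at 1.22 Å and C6-C9 at 2.33 Å and C6-H6 at 1.38 Å at the transition state. For what lies behind these lengths, the charges are IAO charges and the bond orders are of Wiberg's kind, in the IAO basis, at B3LYP-D3(BJ)/def2-SVP on the data set's geometries. The calculation gives a bond order of 0.60 for C9-H6 at the transition state, a bond order of 0.51 for C6-C9 and a bond order of 0.34 for C6-H6. Between the two forming bonds, the bond order of C6-C9 at the transition state, 0.51, is smaller than that of C9-H6, 0.60. For the carbon-oxygen bond the calculation gives a bond order of 1.23 for C9-O2 at the transition state. On how far each bond has changed: C9-H6 stands at 63% of its change in bond order, C6-C9 stands at 52% of its change in bond order, and C6-H6 stands at 64% of its change in bond order. Over the set of them, on average the three forming and breaking bonds stand at 60% of their change in bond order. The calculation puts a charge of -0.15 e on C9, a charge of 0.17 e on H6 and a charge of -0.18 e on C6.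

For the energies, the level is B3LYP-D3/TZVP in the gas phase and the energies are given in electronic energy, unless something else is named; a barrier is counted from the separate reactants, each as the data set optimised it on its own. The RGD1 data set reports no path followed from this saddle point at a DFT level; it assigned the saddle point to this reaction with a trained classifier; the energies, at B3LYP-D3/TZVP, are the set's own, and the bond orders and charges are ours, at B3LYP-D3(BJ)/def2-SVP on the set's geometries. The calculation gives a 14.2 kcal/mol barrier in electronic energy at B3LYP-D3/TZVP in the gas phase (above the separate reactants, each as the data set optimised it on its own). For the balance of the two sides it gives a reaction energy of -69.5 kcal/mol in electronic energy at B3LYP-D3/TZVP in the gas phase (between the molecules of the two sides, each as the data set optimised it on its own). The way back has an 83.7 kcal/mol reverse barrier in electronic energy at B3LYP-D3/TZVP in the gas phase (above the product as the data set optimised it on its own).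

The verdicts, item by item. On the barrier: the blind forecast of 14.0 kcal/mol for the barrier in electronic energy at B3LYP-D3/TZVP in the gas phase (above the separate reactants, each as the data set optimised it on its own) was 0.2 kcal/mol too low, which counts as a hit. On the bond to hydrogen: the blind forecast of 1.35 Å for C9-H6 at the transition state was 0.13 Å too long, which counts as a hit. On the carbon-carbon bond: the forecast of 2.35 Å for C6-C9 was 0.02 Å too long, which counts as a hit. On the position of the saddle point: the blind forecast that the transition state would be early does not hold: the transition state is central.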